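`c1ccc([C:7]#[N+:3][S-:6])cc1.FC(F)(F)C[C:5]#[CH:8]>>FC(F)(F)C[c:5]1[c:7](-c2ccccc2)[n:3][s:6][cH:8]1`

`c1ccc([C:7]#[N+:3][S-:6])cc1.c1ccc(C[C:5]#[CH:8])nc1>>c1ccc(-[c:7]2[n:3][s:6][cH:8][c:5]2Cc2ccccn2)cc1`

Each of the two reactions drawn here, read from left to right, is a 1,3-dipolar cycloaddition of a nitrile sulfide to an alkyne.

The single change between the two structures lies in the alkyne: the trifluoromethyl member carries a trifluoromethyl group where the 2-pyridyl member carries a 2-pyridyl group. The trifluoromethyl group is one carbon bearing three fluorine atoms. The 2-pyridyl group is a six-membered ring of five carbons and one nitrogen, attached through the ring carbon next to that nitrogen. In both members the nitrile sulfide is the same molecule: a phenyl ring is bonded to C7, C7 is triply bonded to N3, and N3 is bonded to S6, with a formal positive charge on N3 and a formal negative charge on S6. Both alkynes are terminal, with the triple bond C5-C8; C8 bears hydrogen and C5 bears a methylene carbon. The changed group is bonded to that methylene carbon, so it sits one atom away from C5 and on no reacting atom. In both members, C7-C5 forms and S6-C8 forms, and no bond breaks as drawn. C7-N3 and C5-C8, each drawn triple in its reactant, stand as ring bonds in the product. Each product is an isothiazole, a neutral five-membered ring in which sulfur and nitrogen are bonded to each other. Its ring runs S6, N3, C7, C5, C8, with the phenyl ring on C7, the methylene carbon and its group on C5, and hydrogen on C8.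

Both levels use one set of geometries, optimised at B3LYP-D3(BJ)/def2-SVP; all barriers here are electronic energies in the gas phase; a gap is called only where it is larger than 1.0 kcal/mol; either member's barrier starts from the separated molecules.

At B3LYP/def2-SVP one finds a barrier of 16.0 kcal/mol for the trifluoromethyl member and of 19.9 kcal/mol for the 2-pyridyl member; the gap is 3.9 kcal/mol, and the lower barrier is the trifluoromethyl member's.

The trifluoromethyl member's barrier stands at 7.5 kcal/mol and the 2-pyridyl member's at 5.2 kcal/mol at B3LYP-D3(BJ)/def2-SVP: the 2-pyridyl member has the lower barrier, by 2.3 kcal/mol.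

Going from B3LYP/def2-SVP to B3LYP-D3(BJ)/def2-SVP, the barrier of the trifluoromethyl member moves by -8.5 kcal/mol, that of the 2-pyridyl member by -14.7 kcal/mol; the gap between the two, counted as the 2-pyridyl member's barrier less the trifluoromethyl member's, changes from +3.9 kcal/mol to -2.3 kcal/mol, by 6.2 kcal/mol.

Across 383 counted pairs of 291 reactions in this class, the sizes of the moves have these medians: 7.9 kcal/mol for a barrier, 0.3 kcal/mol for a gap; for eight of ten gaps the move is 1.2 kcal/mol or less; 148 of the pairs have a gap that is called at B3LYP/def2-SVP: at B3LYP-D3(BJ)/def2-SVP the order is kept in 94 of these, turned round in 15 and too close to call in 39; this pair is one of those counted.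

For a further pair of this class, the gap at B3LYP/def2-SVP stands for the gap at B3LYP-D3(BJ)/def2-SVP, give or take 1.2 kcal/mol in eight cases of ten; a barrier by itself moves by 7.9 kcal/mol in the median, at least twice as far as a gap (0.3 kcal/mol); how true either level is lies outside these numbers.

This pair's gap moves by 6.2 kcal/mol, beyond the allowance of 1.2 kcal/mol; the order of the two turns round, from the trifluoromethyl member as the lower at B3LYP/def2-SVP to the 2-pyridyl member at B3LYP-D3(BJ)/def2-SVP.

How often such an estimate holds was counted on some computed cases of the class; for further cases it may hold less often.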